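The bonds to be made and broken stand on the two sides of `c1ccc([C:9]#[N+:4][N-:5][C:3](C2CCC2)=[CH2:8])cc1>>c1ccc([C:9]2=[N:4][N:5]=[C:3](C3CCC3)[CH2:8]2)cc1`: C9-C8 has to be made, C9-N4 is drawn as a triple bond on the left and as a double bond on the right, C3-C8 drops to a single bond, and N5-C3 rises to a double bond. As drawn, from left to right, this step is a 1,5-electrocyclisation of an N-vinyl nitrile imine.

What is the molecule on the left? Its reacting atoms form an open chain of five, C9, N4, N5, C3 and C8, and two of them bear formal charges: positive on N4, negative on N5. C9 carries a phenyl group and is joined to N4 by the triple bond. N5 is joined by a single bond to C3, the inner carbon of the vinyl unit. C3 carries a cyclobutyl group, and C8 is the methylene end of that unit, with its two hydrogens.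

Which atoms have to meet? The two ends of the chain, C9 and C8, which stand apart on the left with N4, N5 and C3 between them. Every link of the chain is still there on the right, so one bond forms and none breaks. Reactant and product are isomers.

What is new in the product, `c1ccc([C:9]2=[N:4][N:5]=[C:3](C3CCC3)[CH2:8]2)cc1`? It holds a five-membered ring, closed by C9-C8. The ring has two carbon-nitrogen double bonds, and the formal charges are gone. C9 now bears the phenyl group and the new bond to C8, a ring methylene that keeps its two hydrogens. The cyclobutyl group stands on C3, now a ring carbon with a double bond to N5.

On geometries from B3LYP-D3(BJ)/def2-SVP throughout: electronic energies in the gas phase, with barriers from the reactant at its lowest located minimum. Between B3LYP/def2-SVP and B3LYP-D3(BJ)/def2-SVP this step's barrier moves by -1.9 kcal/mol: from 19.0 kcal/mol to 17.1 kcal/mol. The 52 steps of its class computed alike show -1.8 kcal/mol in the median for that change, eight of ten between -2.0 kcal/mol and -1.2 kcal/mol: this step lies inside that span. For a next step of this class computed alike: add the class's median to the barrier at B3LYP/def2-SVP and allow for 0.6 kcal/mol: in eight of ten or more of these steps the sum lay that near the barrier at B3LYP-D3(BJ)/def2-SVP. On this step itself 19.0 kcal/mol with the median added gives 17.2 kcal/mol, 0.1 kcal/mol from the 17.1 kcal/mol at B3LYP-D3(BJ)/def2-SVP: within that allowance; with nothing added the two barriers lie 1.9 kcal/mol apart; this step is one of the 52 steps counted.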